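Start with the groups on and next to the reacting atoms, and read them straight off the drawing of this step: `CC1(O)N[C:7](C)(C)[CH:6]1[OH:2]>>CC(O)(N[CH:7](C)C)[CH:6]=[O:2]`. Steps of two public data sets, computed anew, with the same pattern of forming, breaking and order-changing bonds between the same elements make up its class. What do you have on the left? A saturated ring of four atoms, three carbons and one nitrogen, and the nitrogen bears a hydrogen. What sits on C6? One hydrogen of its own and a hydroxyl oxygen, O2, which carries H2. C6 is joined to C7 on one side. On the other side it is joined to the ring carbon that bears a methyl group and a second hydroxyl group. And C7? It bears two methyl groups and the ring nitrogen, and you will find no hydrogen on it.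

Now, which bonds change? Follow H2, the hydrogen on O2. C7-H2 forms. O2-H2 breaks. C7-C6 breaks, and you can see from the drawing that this is a bond of the ring. C6-O2 rises to a double bond. Where are these atoms at the saddle point? There the reacting atoms form a ring of four atoms: C7, H2, O2 and C6.

What is new in the product? An open chain stands in place of the ring. C7 bears the former H2 beside its two methyl groups, and that gives an isopropyl group on the nitrogen. C6 is an aldehyde carbon with O2 as its carbonyl oxygen. And the carbon with the methyl and hydroxyl groups? Its four bonds stay as drawn, and the nitrogen keeps its hydrogen.

Barriers from the minimum at the reactant end of the path, in electronic energy, in the gas phase, on geometries optimised at B3LYP-D3(BJ)/def2-SVP. This step's barrier reads 79.5 kcal/mol at M06-2X/def2-TZVP and 79.6 kcal/mol at ωB97M-V/def2-TZVP, a move by +0.1 kcal/mol. Eight of ten of the 194 steps of its class computed alike show a move between -1.2 kcal/mol and 0.0 kcal/mol, with a median of -0.3 kcal/mol: this step lies over the upper end of that span. Between M06-2X/def2-TZVP and ωB97M-V/def2-TZVP the class's median move is small, -0.3 kcal/mol: on a next step of this class computed alike it is the allowance that counts: 0.9 kcal/mol around the barrier at M06-2X/def2-TZVP with the median added, as in eight of ten or more of these steps. For this step the sum is 79.2 kcal/mol and the barrier at ωB97M-V/def2-TZVP 79.6 kcal/mol: 0.4 kcal/mol apart, within the allowance; that allowance is the span's longer side: a step can lie beyond the nearer end of the span and within the allowance; without the median added the miss is 0.1 kcal/mol; this step is itself among the 194 steps counted.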